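Look at the groups on the reacting atoms as drawn: `C[CH3:3].N[C:5](N)=[N:1]O>>C[CH2:3][C:5](N)(N)[NH:1]O`. In this step, as in every member of its class, a carbon-carbon bond forms, a hydrogen-nitrogen bond forms, a carbon-hydrogen bond breaks and a carbon-nitrogen double bond becomes a single bond; the members are steps that start from two molecules, all from a public data set and recomputed here. The sorting looks at the changing bonds and at which of them share an atom, at nothing beyond in the molecules; the members hold up to 10 non-hydrogen atoms.

What are the two molecules? The first is ethane, and its reacting carbon, C3, carries a methyl group and two hydrogens besides H3, the hydrogen that changes partners. The second is hydroxyguanidine. Which atoms react there? C5 is the carbon that carries two amino groups and a double bond to N1, and N1 carries a hydroxyl group and no hydrogen of its own. Both molecules are neutral as drawn, and neither contains a ring. What has to happen between them? C3 has to bond to C5 and give up H3 to N1. The new C3-C5 bond forms at one end of the carbon-nitrogen double bond, the new H3-N1 bond forms at its other end, C3-H3 breaks, and C5-N1 drops to a single bond. What shape do the reacting atoms take at the saddle point? There, C3, H3, N1 and C5 form a ring of four atoms. And what is new in the product? C5 now bears an ethyl group, with C3 as its methylene end, beside its two amino groups and N1. N1 bears the former H3, the hydroxyl group and C5.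

Gas phase, electronic energies, barriers from the separated molecules; the geometries come from B3LYP-D3(BJ)/def2-SVP. -1.6 kcal/mol: by so much this step's barrier moves from M06-2X/def2-TZVP, 81.6 kcal/mol, to ωB97M-V/def2-TZVP, 80.0 kcal/mol. The class's own record, 76 steps computed alike: a median move of -0.9 kcal/mol, eight of ten from -1.6 kcal/mol to +0.5 kcal/mol: this step lies at the lower edge of that span. The class's median move, -0.9 kcal/mol, is smaller than the allowance, so it is the allowance that counts; for a next step computed alike expect the barrier at ωB97M-V/def2-TZVP within 1.4 kcal/mol of its barrier at M06-2X/def2-TZVP plus the class's median: eight of ten or more of the counted steps lay inside. This step's own barriers, 81.6 kcal/mol at M06-2X/def2-TZVP and 80.0 kcal/mol at ωB97M-V/def2-TZVP, differ by 1.6 kcal/mol; adding the median gives 80.7 kcal/mol and leaves 0.7 kcal/mol: within the allowance. This step is itself among the 76 steps counted.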